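In the step `CO[B:2](OC)[CH2:6]/[CH:3]=[CH:9]/Cl.c1coc([CH:8]=[O:5])n1>>CO[B:2](OC)[O:5][C@H:8](c1ncco1)[C@H:9](Cl)[CH:3]=[CH2:6]`, boron B2 carries two methoxy groups and the methylene carbon C6, C6 is joined to the alkene carbon C3, and the other alkene carbon C9 bears a chlorine atom. The aldehyde carbon C8 stands on an oxazole ring, and O5 is its oxygen.

As drawn, from left to right, this step is an allylboration of an aldehyde.

As drawn, C9-C8 forms, B2-O5 forms and C6-B2 breaks, while C3-C6 rises to a double bond and both C9-C3 and O5-C8 drop to a single bond. The reacting atoms form a ring of six atoms at the transition state, and its shape is a boat.

The forecaster reasoned that the two methoxy groups on B2 would weaken its Lewis acidity and raise the barrier. It expected the oxazole ring to make C8 more electrophilic, which should compensate somewhat. The forecaster reasoned that the chlorine on C9 would lower the nucleophilicity of that carbon. It also expected the boat to add a further penalty to the barrier. For the overall change, the forecaster reasoned that trading a carbon-boron bond and a carbonyl pi bond for a boron-oxygen bond and a new carbon-carbon sigma bond would release energy, and that the chlorine and the lost conjugation between carbonyl and oxazole should trim the gain.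

For all that follows, energies are given in electronic energy at ωB97M-V/def2-TZVP//B3LYP-D3(BJ)/def2-SVP in the gas phase, unless something else is named, and a barrier is counted from the separated molecules. The calculation places the saddle point at a barrier in electronic energy above the separated molecules at ωB97M-V/def2-TZVP//B3LYP-D3(BJ)/def2-SVP in the gas phase that comes to 12.1 kcal/mol. As for the height of that saddle point, the blind forecast of 22.0 kcal/mol for the barrier in electronic energy above the separated molecules at ωB97M-V/def2-TZVP//B3LYP-D3(BJ)/def2-SVP in the gas phase came out 9.9 kcal/mol too high.

One saddle point can carry several such values. Along the ladder of energy kinds, the next value is a barrier in electronic energy with zero-point energy above the separated molecules at ωB97M-V/def2-TZVP//B3LYP-D3(BJ)/def2-SVP in the gas phase that comes to 13.0 kcal/mol. After it comes a barrier in enthalpy above the separated molecules at ωB97M-V/def2-TZVP//B3LYP-D3(BJ)/def2-SVP in the gas phase that comes to 12.2 kcal/mol.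

The free energy of activation is the difference in free energy between the transition state and the reactants, the quantity that enters the rate constant.

The next rung of the ladder is a barrier in free energy (harmonic, 1 atm) above the separated molecules at ωB97M-V/def2-TZVP//B3LYP-D3(BJ)/def2-SVP in the gas phase that comes to 28.3 kcal/mol. One refinement gives a barrier in free energy (low modes after Grimme, 1 atm) above the separated molecules at ωB97M-V/def2-TZVP//B3LYP-D3(BJ)/def2-SVP in the gas phase that comes to 28.2 kcal/mol. A further rung is a barrier in free energy (harmonic, 1 M) above the separated molecules at ωB97M-V/def2-TZVP//B3LYP-D3(BJ)/def2-SVP in the gas phase that comes to 26.4 kcal/mol. The ladder ends at a barrier in free energy (low modes after Grimme, 1 M) above the separated molecules at ωB97M-V/def2-TZVP//B3LYP-D3(BJ)/def2-SVP in the gas phase that comes to 26.3 kcal/mol.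

The count has a second starting point. The same saddle point then stands at a barrier in electronic energy above the complex of the two partners at ωB97M-V/def2-TZVP//B3LYP-D3(BJ)/def2-SVP in the gas phase that comes to 20.0 kcal/mol. The last rung on this second zero is a barrier in free energy (low modes after Grimme, 1 M) above the complex of the two partners at ωB97M-V/def2-TZVP//B3LYP-D3(BJ)/def2-SVP in the gas phase that comes to 21.4 kcal/mol.

The path ends at the product, with a reaction energy of -35.7 kcal/mol in electronic energy between the minima at the two ends of the path at ωB97M-V/def2-TZVP//B3LYP-D3(BJ)/def2-SVP in the gas phase. Beside it stands a reaction energy of -31.4 kcal/mol in electronic energy between the minima at the two ends of the path at B3LYP-D3(BJ)/def2-SVP in the gas phase. The step also carries a reaction energy of -44.6 kcal/mol in electronic energy between the separate, relaxed molecules of the two sides at ωB97M-V/def2-TZVP//B3LYP-D3(BJ)/def2-SVP in the gas phase. The blind forecast of -26.0 kcal/mol for the reaction energy in electronic energy between the separate, relaxed molecules of the two sides at ωB97M-V/def2-TZVP//B3LYP-D3(BJ)/def2-SVP in the gas phase came out 18.6 kcal/mol too high.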